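In `COc1cccc([C-:9]([CH:2]=[CH2:8])[N+:4]#[C:3]C)c1>>COc1cccc([C:9]2=[CH:2][CH2:8][C:3](C)=[N:4]2)c1` the bond to make is C3-C8, and no bond has to break outright. I look at the ends of that new bond. C3 carries the methyl group and is triple-bonded to N4. C8 is the methylene end of the vinyl group on C9. The drawing has a formal minus on C9 and a formal plus on N4. The product has no formal charges. I go through the other drawn changes one at a time. C2-C8 drops to a single bond. C9-C2 rises to a double bond. C3-N4 drops to a double bond. The product carries a five-membered ring, with the methoxy-bearing aryl group still on C9.

The step drawn here, read from left to right, is a 1,5-electrocyclisation of a C-vinyl nitrile ylide.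

That settles the connectivity, and now I need heights. How high is the saddle point at the level of its own geometry? What do the other levels give on those same structures? The saddle point and the minima on both sides were optimised at B3LYP-D3(BJ)/def2-SVP, and every other level is a single point on them. I fix the convention now: barriers are counted from the reactant at its lowest located minimum; unless something else is named they are given in electronic energy, in the gas phase, at B3LYP-D3(BJ)/def2-SVP.

I start with the geometry's own level, where the ring closure faces a barrier of 11.7 kcal/mol in electronic energy above the reactant at its lowest located minimum at B3LYP-D3(BJ)/def2-SVP in the gas phase. The first single point gives a barrier of 11.1 kcal/mol in electronic energy above the reactant at its lowest located minimum at M06-2X/6-311+G(d,p)//B3LYP-D3(BJ)/def2-SVP in the gas phase. The second single point gives a barrier of 10.9 kcal/mol in electronic energy above the reactant at its lowest located minimum at PBE0-D3(BJ)/def2-SVP//B3LYP-D3(BJ)/def2-SVP in the gas phase.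

Now I turn to the two ends of the step, and what separates them at each level. The geometry's own level has a -43.5 kcal/mol reaction energy in electronic energy between the separate, relaxed molecules of the two sides at B3LYP-D3(BJ)/def2-SVP in the gas phase. Next comes a -49.7 kcal/mol reaction energy in electronic energy between the separate, relaxed molecules of the two sides at M06-2X/6-311+G(d,p)//B3LYP-D3(BJ)/def2-SVP in the gas phase. Then I reach a -50.1 kcal/mol reaction energy in electronic energy between the separate, relaxed molecules of the two sides at PBE0-D3(BJ)/def2-SVP//B3LYP-D3(BJ)/def2-SVP in the gas phase.

Back to the saddle point. How far does each barrier sit from the one at the geometry's own level? I take the levels in the same order. In electronic energy in the gas phase, the change from B3LYP-D3(BJ)/def2-SVP to M06-2X/6-311+G(d,p)//B3LYP-D3(BJ)/def2-SVP moves the barrier, counted from the reactant at its lowest located minimum, by 0.6 kcal/mol, which counts as about the same. Then the second single point: in electronic energy in the gas phase, the change from B3LYP-D3(BJ)/def2-SVP to PBE0-D3(BJ)/def2-SVP//B3LYP-D3(BJ)/def2-SVP moves the barrier, counted from the reactant at its lowest located minimum, by 0.8 kcal/mol, which counts as about the same.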